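The bonds to make in `O=[C:8]=[CH:6]F.CC(C)(C)[CH:3]=[O:2]>>CC(C)(C)[C@H:3]1[C@H:6](F)[C:8](=O)[O:2]1` are C6-C3 and C8-O2. C6-C8 drops to a single bond, and C3-O2 drops to a single bond as well. No atom leaves: everything in the two starting materials ends up in the product. On one side stands the ketene `O=[C:8]=[CH:6]F`, where C6 carries a fluorine and a hydrogen, and C8 stands between C6 and an outer oxygen, with a double bond to each. On the other stands the aldehyde `CC(C)(C)[CH:3]=[O:2]`, where C3 carries a hydrogen and a tert-butyl group, and O2 is the carbonyl oxygen. The new bonds link the two molecules crosswise, C6 to C3 and C8 to O2. Walk along the atoms and the loop closes: C3, C6, C8, O2, and back to C3. What comes out is `CC(C)(C)[C@@H]1OC(=O)[C@H]1F`, a beta-lactone, with a ring of four atoms, three carbons and one oxygen.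

Now count the bonds atom by atom. O2 starts with a double bond to C3 alone and ends with single bonds to C3 and C8. C8 starts with two double bonds and ends with one, to the outer oxygen, plus single bonds to C6 and O2, which makes it the carbonyl carbon of a cyclic ester. C3 and C6 each end with four different groups, so the product as drawn has two stereocentres. The tert-butyl group stays on C3 and the fluorine stays on C6, and the bonds to them are not among those that change. Neither side of the arrow carries a formal charge.

How high is the barrier for this one step? Each number in a solvent rests on single points at the gas-phase geometries, in electronic energy at B3LYP-D3(BJ)/def2-SVP, and is set against the gas phase; the barrier is counted from the complex of the two partners; up to 0.5 kcal/mol counts as about the same. The calculation gives the step a barrier of 15.4 kcal/mol in the gas phase. The conductor-like model lowers the barrier by 2.2 kcal/mol in acetonitrile and lowers it by 1.1 kcal/mol in toluene. SMD lowers the barrier by 2.9 kcal/mol in acetonitrile and lowers it by 1.5 kcal/mol in toluene. Between the conductor-like model and SMD the barrier differs most for acetonitrile: by 0.7 kcal/mol, SMD's being the lower. Charges are IAO charges. The labelled atoms are the aldehyde carbon C3 and oxygen O2 and the ketene carbons C6 and C8, and the bonds that change at them are C6-C3 and C8-O2, which form, and C6-C8 and C3-O2, which each drop to a single bond. Signs aside, the labelled atoms bear about as much charge at the transition state as at the reactant end of the path. Of every 100 steps computed alike whose labelled atoms bear about as much charge, signs aside, at the transition state, acetonitrile in the conductor-like model lowers the barrier in 55, leaves it about the same in 33 and raises it in 12: this step is one of the 55 with the lower barrier; in SMD acetonitrile lowers this step's barrier.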